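Question: for the ring closure between `C=CC(=C)Cl` and `O=C/C=C/C(F)(F)F`, what does "the barrier" mean, and which numbers can carry that name?

Start with the structures as drawn. In `Cl[C:9]([CH:6]=[CH2:3])=[CH2:1]` the chain of four carbon atoms runs C1, C9, C6, C3; the chlorine atom sits on the inner carbon C9, while C1 and C3 are methylene ends. In `O=C/[CH:4]=[CH:7]/C(F)(F)F` the double bond C4-C7 carries the aldehyde group on C4 and the trifluoromethyl group on C7, on opposite sides of the double bond. The product `O=C[C@@H:4]1[CH2:3][CH:6]=[C:9](Cl)[CH2:1][C@H:7]1C(F)(F)F` is a ring of six carbon atoms. To reach it, C3-C4 forms and C1-C7 forms. C3-C6, C9-C1 and C4-C7 each drop to a single bond, and C6-C9 rises to a double bond. At the transition state the reacting atoms form a ring of six atoms, endo, with the chlorinated partner s-cis.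

There is one saddle point. How high does it lie, in which kind of energy, and counted from where?

A convention is needed before any value: energies are given in electronic energy at ωB97M-V/def2-TZVP//B3LYP-D3(BJ)/def2-SVP in the gas phase, unless something else is named, and a barrier is counted from the separated molecules. Under that convention the calculation finds a barrier in electronic energy above the separated molecules at ωB97M-V/def2-TZVP//B3LYP-D3(BJ)/def2-SVP in the gas phase that comes to 14.5 kcal/mol.

Now the kind of energy is changed while the zero stays. With the vibrational ground level included, the same saddle point has a barrier in electronic energy with zero-point energy above the separated molecules at ωB97M-V/def2-TZVP//B3LYP-D3(BJ)/def2-SVP in the gas phase that comes to 16.1 kcal/mol. The enthalpy of activation is the difference in heat content, thermal terms included, between the transition state and the chosen starting point. For this step it appears as a barrier in enthalpy above the separated molecules at ωB97M-V/def2-TZVP//B3LYP-D3(BJ)/def2-SVP in the gas phase that comes to 15.4 kcal/mol. What does the free energy do to the value? The computed answer is a barrier in free energy (harmonic, 1 atm) above the separated molecules at ωB97M-V/def2-TZVP//B3LYP-D3(BJ)/def2-SVP in the gas phase that comes to 29.9 kcal/mol. Treating the low modes differently leads to a barrier in free energy (low modes after Grimme, 1 atm) above the separated molecules at ωB97M-V/def2-TZVP//B3LYP-D3(BJ)/def2-SVP in the gas phase that comes to 30.5 kcal/mol. Changing the standard state as well leaves a barrier in free energy (low modes after Grimme, 1 M) above the separated molecules at ωB97M-V/def2-TZVP//B3LYP-D3(BJ)/def2-SVP in the gas phase that comes to 28.6 kcal/mol.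

Next the starting point of the count. The two partners can meet in a complex ahead of the saddle point, and that complex is a zero of its own. Counted this way, the optimised structures yield a barrier in electronic energy above the complex of the two partners at ωB97M-V/def2-TZVP//B3LYP-D3(BJ)/def2-SVP in the gas phase that comes to 16.3 kcal/mol. In free energy the same zero goes with a barrier in free energy (harmonic, 1 atm) above the complex of the two partners at ωB97M-V/def2-TZVP//B3LYP-D3(BJ)/def2-SVP in the gas phase that comes to 21.0 kcal/mol.

How far apart do the two zeros lie at the level of the geometry? There, counted from the complex of the two partners the barrier in electronic energy at B3LYP-D3(BJ)/def2-SVP in the gas phase is 4.2 kcal/mol higher than counted from the separated molecules. Keep basis-set superposition in mind: with a double-zeta basis, partners that sit close use each other's basis functions, so the complex and the saddle point both come out a few kcal/mol too low relative to the separated molecules.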